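`c1(ccccc1-c1nc(cs1)Cl)C(N[CH2:5][C@H:3]1[CH2:4][NH:8][CH2:2][CH2:7][O:1]1)=O`

I start with the ring that moves: C3-C4-N8-C2-C7-O1, with O1 and N8 facing each other across it. Here is the whole molecule. `c1(ccccc1-c1nc(cs1)Cl)C(N[CH2:5][C@H:3]1[CH2:4][NH:8][CH2:2][CH2:7][O:1]1)=O` What happens here is a morpholine ring moving out of its chair. The ring is all I follow at first. The energies and structures were obtained with a neural network potential, OrbMol v2. The arm C5 leaves the ring at C3 and runs to an amide nitrogen. The amide carbonyl sits on a benzene ring, and the next position on that ring carries a thiazole bearing chlorine. C5 on C3 is equatorial and H8 on N8 is axial in the starting chair.

The forecaster took the starting chair as about the best this ring can do, a low, unstrained reference in which the hydrogen on nitrogen cost very little. Leaving the chair meant forcing torsions around the ring through eclipsing, and the forecaster pictured a half-chair-like transition state with a barrier like that of an all-carbon ring of the same size, or a little lower. The shorter bonds to oxygen and nitrogen tighten the ring, the reasoning ran, but those atoms carry fewer hydrogens, so eclipsing around them costs less. The arm on C3 was taken to add little at the top, as it could stay roughly equatorial while some gauche strain developed. In the twist-boat the forecaster allowed the arm an isoclinal position with only mild crowding, and judged that a contact from the amide hydrogen to N8 or O1 gained little, the chair already having a weak contact with O1. The distant aryl and thiazole groups were left to follow along.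

Now I turn to the calculation and follow the ring. A chair lies at the start and a twist-boat at the end. I check the ring as a whole, then N8. The total pucker of the ring is 0.54 Å in the chair, 0.54 Å in the transition structure and 0.73 Å in the twist-boat. At the saddle point the sum of the three bond angles at N8 comes to 329°; it is about 330° in the chair and about 330° in the twist-boat.

Now the energies. The zero is the starting form, in gas-phase electronic energy. I read a barrier of 10.1 kcal/mol. The barrier comes from one starting conformer. I hold that against the forecast. The guess for the barrier, 10.0 kcal/mol, was 0.1 kcal/mol too low. I set beside it 4.5 kcal/mol for the reverse step. Then I take the end of the step. Counted from the start, the final form is 5.6 kcal/mol higher. On end minus start the forecaster gave 5.8 kcal/mol, which is 0.2 kcal/mol too high.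

I keep in mind where these energies come from. The potential approximates ωB97M-V with def2-TZVPD. A last note on the path. This is the first leg of a ring inversion; the way on to the other chair was not computed.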